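The forecaster could see the two drawn structures, the list of bonds that change, and the method to be used. It could see no energy, no distance and no charge from the calculation itself.

The starting material is `N[C:5](=[O:6])[CH2:4][CH:7]=[O:3]`, a primary amide joined through the methylene carbon C4 to an aldehyde. The product is `[CH-:7]=[O+:3][C@@:5]1(N)[CH2:4][O:6]1`. In it C5 still carries the amino group and now sits in a three-membered ring with O6 and C4. To get there, O6-C4 forms and closes that ring. C5-O3 forms and hands the aldehyde oxygen to the amide carbon. C4-C7 breaks. As drawn, C7 ends with a formal negative charge, and its neighbour O3 with a formal positive one. The reacting atoms make a ring of five at the saddle point.

The forecaster reasoned that a carbon left with only the neighbouring oxygen to lean on would be a poor trade for a normal aldehyde. It thought that the small ring would add to the cost, and that the amide would give up its carbonyl conjugation once O6 became a ring oxygen. The amino group on C5 was expected to help only slightly as O3 approached. The forecaster concluded that the product should lie very high in energy, and that the barrier should be very high as well. It inferred that the transition state would be late. The forecaster expected both new bonds to be fairly short there, and it guessed that C5-O3 would be the shorter of the two.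

Now to the geometry that the calculation gives. The saddle point has O6-C4 at 1.80 Å and C5-O3 at 1.90 Å and C4-C7 at 2.55 Å at the transition state. The guess that C5-O3 would be the shorter of the two new bonds does not hold. For reference, the path starts with C4-C7 measuring 1.51 Å at the reactant end of the path. It finishes with O6-C4 measuring 1.45 Å at the product end of the path and C5-O3 measuring 1.49 Å.

A word on terms: by bond order is meant the Wiberg bond order in the IAO basis, by charge the IAO charge. In that measure C4-C7 stands at 81% of its change in bond order at the transition state. For the ring closure, O6-C4 stands at 63% of its change in bond order. For the oxygen transfer, C5-O3 stands at 47% of its change in bond order. The calculation also finds that along the path C5-O3 lags behind C4-C7, and that along the path the bonds change in one stage. For the aldehyde carbon the calculation gives 0.27 e on C7 at the reactant end of the path and -0.15 e on C7 at the transition state.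

The remaining question is what all this costs. On conventions, unless something else is named, an energy here is an electronic energy at B3LYP-D3(BJ)/def2-SVP in the gas phase, and a barrier is counted from the minimum at the reactant end of the path. The calculation gives a reaction energy of 106.4 kcal/mol in electronic energy between the minima at the two ends of the path at B3LYP-D3(BJ)/def2-SVP in the gas phase. As a check across methods, the same saddle point gives a barrier in electronic energy above the minimum at the reactant end of the path in the gas phase of 130.3 kcal/mol at M06-2X/def2-TZVP, 128.2 kcal/mol at ωB97M-V/def2-TZVP and 129.3 kcal/mol at B3LYP-D3(BJ)/def2-SVP.

That leaves the guesses, one at a time. On the height of the climb, the blind forecast of 70.0 kcal/mol for the barrier in electronic energy above the minimum at the reactant end of the path at B3LYP-D3(BJ)/def2-SVP in the gas phase came out 59.3 kcal/mol too low. On where the saddle point lies, the blind forecast that the transition state would be late holds: the transition state is late. On the ring-closing bond, the blind forecast of 1.85 Å for O6-C4 at the transition state came out 0.05 Å too long, which counts as a hit. On the bond from the amide carbon to the aldehyde oxygen, the forecast of 1.75 Å for C5-O3 came out 0.15 Å too short, which counts as a hit.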